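In the six-membered ring `[cH:9]1[cH:11][n:2][n:5][cH:8][n:6]1`, three carbons and three nitrogens make up the ring, and each carbon bears one hydrogen and no other group. C8 stands between N5 and N6. C9 and C11 are neighbours, with C9 bound to N6 and C11 bound to N2, and N2 is bound to N5. C8 and C11 are separated by two ring atoms on either side: N2 and N5 on one, C9 and N6 on the other. The two carbons differ in their neighbours: C8 has two nitrogens, C11 one nitrogen and one carbon. In the alkene `CC[C:4](C)=[CH2:1]`, C1 is a methylene end with two hydrogens, and C4 carries a methyl group and an ethyl group.

The reaction as drawn is `[cH:9]1[cH:11][n:2][n:5][cH:8][n:6]1.CC[C:4](C)=[CH2:1]>>CC[C@@:4]1(C)[C@H:8]2[N:5]=[N:2][C@H:11]([CH:9]=[N:6]2)[CH2:1]1`. Two bonds form, C8-C4 and C11-C1, so the substituted alkene carbon is joined to the ring carbon between two nitrogens, and the methylene end is joined to C11. No bond breaks as drawn, and every atom of both reactants stays in the product. C8 and C11 become bridgeheads, each still bearing its hydrogen, and three bridges of two atoms each link them: N5 and N2, joined by a double bond; N6 and C9, joined by a double bond; and C4 and C1, joined by a single bond. Any two of these bridges close a six-membered ring through the bridgeheads. C4 now has four carbon neighbours: the methyl group, the ethyl group, C1 and C8. C4, C8 and C11 are drawn as stereocentres.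

The drawings fix which atoms are connected; they give no height for the passage between the two ends. How high is the saddle point on this path?

Energies are electronic, at B3LYP-D3(BJ)/def2-SVP; the barrier is counted from the complex of the two partners; each number in a solvent rests on single points at the gas-phase geometries and is set against the gas phase; 0.5 kcal/mol or less counts as about the same. The calculation assigns this step a barrier of 23.0 kcal/mol in the gas phase. For acetonitrile, the conductor-like model lowers the barrier by 1.3 kcal/mol; SMD lowers it by 0.3 kcal/mol: the second counts as about the same as in the gas phase. For toluene, the conductor-like model lowers the barrier by 0.7 kcal/mol; SMD raises it by 0.9 kcal/mol. Acetonitrile leaves the barrier 0.6 kcal/mol below where toluene leaves it, both in the conductor-like model. Charges are IAO charges. The labelled atoms are the ring atoms C8, C9, C11, N2, N5 and N6 and the alkene carbons C1 and C4 as drawn: C11-C1 and C8-C4 are the new bonds, N2-N5 and C9-N6 rise to double bonds, and C11-N2, N5-C8, C9-C11, C8-N6 and C1-C4 drop to single bonds. The labelled atoms bear about as much charge, whatever its sign, at the transition state as at the reactant end of the path. Take 100 steps computed alike whose labelled atoms bear about as much charge, signs aside, at the transition state: acetonitrile in the conductor-like model lowers the barrier in 51 of them, leaves it about the same in 33 and raises it in 16; this step is among the 51 with the lower barrier; in SMD acetonitrile leaves this step's barrier about the same.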